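`CC(C)/[CH:9]=[S+:3]/[O-:4].CC[C:6](C)=[CH2:8]>>CC[C@@:6]1(C)[C@H:9](C(C)C)[S:3][O:4][CH2:8]1`

`CC(C)/[CH:9]=[S+:3]/[O-:4].CCO[C:6](C)=[CH2:8]>>CCO[C@@:6]1(C)[C@H:9](C(C)C)[S:3][O:4][CH2:8]1`

Taken from left to right as drawn, the one reaction is a 1,3-dipolar cycloaddition of a sulfine (a thiocarbonyl oxide) to an alkene and so is the other.

Both reactions have the same sulfine on the left-hand side, `CC(C)/[CH:9]=[S+:3]/[O-:4]`, in which C9 carries an isopropyl group and a hydrogen and is doubly bonded to S3, with a formal positive charge on S3 and a formal negative charge on O4. Its partner is `[CH2:8]=[C:6](C)CC` in the ethyl member and `[CH2:8]=[C:6](C)OCC` in the ethoxy member: an alkene whose C8 is a methylene end and whose C6 bears a methyl group and the group that differs. The right-hand side of each reaction holds one neutral molecule with a ring of five atoms, joined in the sequence C6, C9, S3, O4, C8: `CC[C@:6]1(C)[CH2:8][O:4][S:3][C@H:9]1C(C)C` in the ethyl member, `CCO[C@:6]1(C)[CH2:8][O:4][S:3][C@H:9]1C(C)C` in the ethoxy member. Two new bonds stand there: C9-C6 forms between the sulfine carbon and the substituted alkene carbon, and O4-C8 forms between the sulfine oxygen and the methylene end. C9-S3 drops to a single bond, and C6-C8 drops to a single bond. The one changed group is the substituent on C6: an ethyl group in the ethyl member, and in the ethoxy member an ethoxy group bonded through its oxygen. On each side it sits directly on an atom whose bonds change: on the alkene carbon C6 at the left, and on the ring atom C6 at the right, outside the ring.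

Both reaction energies are defined alike: the difference between the separate, relaxed molecules of the two sides, with the left-hand side subtracted; the reaction energies compared are electronic ones, for the gas phase; at neither level is a structure relaxed again: reactants and products stand as optimised at B3LYP-D3(BJ)/def2-SVP; lower means further towards the negative; at 1.0 kcal/mol or less apart, two reaction energies are too close to call.

The ethyl member's reaction energy at M06-2X/def2-TZVP amounts to -32.3 kcal/mol, the ethoxy member's to -26.6 kcal/mol; the difference comes to 5.7 kcal/mol, and the lower value belongs to the ethyl member.

The reaction energies at ωB97M-V/def2-TZVP are -31.5 kcal/mol (the ethyl member) and -25.8 kcal/mol (the ethoxy member); the two differ by 5.7 kcal/mol, with the ethyl member the lower.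

On paper, the ethoxy member's reaction forwards and the ethyl member's backwards add up to an exchange, whose energy is the ethoxy member's reaction energy less the ethyl member's.

Between M06-2X/def2-TZVP and ωB97M-V/def2-TZVP the shifts in reaction energy are +0.8 kcal/mol for the ethyl member, +0.8 kcal/mol for the ethoxy member: the difference stays at +5.7 kcal/mol, the same to the tenth.

From 376 reactions of this class 480 pairs were formed and counted: one reaction energy shifts by 0.6 kcal/mol and a pair's difference by 0.3 kcal/mol (median sizes); in eight pairs out of ten the difference changes by 0.7 kcal/mol at most; 354 pairs can be ranked at M06-2X/def2-TZVP, and at ωB97M-V/def2-TZVP the ranking is unchanged in 334, reversed in none and lost, as too close, in 20; this pair was itself counted.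

If the pair is a new one of this class, take the difference at ωB97M-V/def2-TZVP to be its value at M06-2X/def2-TZVP: within 0.7 kcal/mol of that value eight times out of ten; of the 354 ranked pairs the ranking survives in 334; one reaction energy alone shifts by 0.6 kcal/mol in the median, at least double the 0.3 kcal/mol of a difference; the 0.7 kcal/mol reflects how the differences scatter, not how accurate either level is.

In this pair the difference is the same to the tenth at both settings, within the rule's 0.7 kcal/mol; the ethyl member stays the lower member, at M06-2X/def2-TZVP and at ωB97M-V/def2-TZVP.

How often such an estimate holds was counted on some computed cases of the class; for further cases it may hold less often.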